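On seeing the structures, the forecaster thought of a ring closure of an open diene, read backwards from the opening of the four-membered ring. The drawn structures say this much. In `C/[C:9]([CH:4]=[CH2:8])=[CH:5]\N` the two ends of the carbon chain are C5, which bears the amino group, and C8, a methylene end. In `C[C:9]1=[CH:4][CH2:8][CH:5]1N` these two carbons are joined, so a ring of four atoms exists, made of C5, C9, C4 and C8. C5-C8 forms. C9-C5 drops to a single bond, C9-C4 rises to a double bond, and C4-C8 drops to a single bond. The methyl group stays on C9.

What would have to be known to put a height on this step? The forecaster reasoned that the product would lie above the open chain in energy. It reasoned that the chain would have to give up its conjugation before the new bond could repay anything. The amino group was expected to trim the barrier somewhat. The methyl group was thought to matter mainly for the double bond that remains. From the costly product the forecaster inferred that the transition state should look like the ring, with the termini already close to each other. The distance between them was expected to lie between a mere contact and a finished single bond.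

Now the questions, one at a time. How close are the two ends at the saddle point? The calculation gives C5-C8 measuring 2.14 Å at the transition state, and the vibration that carries the atoms across has a single imaginary frequency of 534i cm-1. At the end of the journey the calculation gives C5-C8 measuring 1.58 Å at the product end of the path.

How much of a bond is that? A convention is needed before an answer: by bond order is meant the Wiberg bond order in the IAO basis, by charge the IAO charge, at B3LYP-D3(BJ)/def2-SVP. The calculation then gives a C5-C8 bond order of 0.54 at the transition state, and C5-C8 has covered 53% of the way to its product bond order. What of the other three bonds of the ring? The calculation gives a C9-C5 bond order of 1.21, a C9-C4 bond order of 1.60 and a C4-C8 bond order of 1.32. As for the course of the change, the path runs in one stage.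

How high is the climb? Again a convention stands in front: barriers are counted from the minimum at the reactant end of the path; unless something else is named they are given in electronic energy, in the gas phase, at ωB97M-V/def2-TZVP//B3LYP-D3(BJ)/def2-SVP. The calculation gives a barrier of 35.9 kcal/mol in electronic energy above the minimum at the reactant end of the path at ωB97M-V/def2-TZVP//B3LYP-D3(BJ)/def2-SVP in the gas phase. For the ring against the open chain it gives a reaction energy of 8.5 kcal/mol in electronic energy between the minima at the two ends of the path at ωB97M-V/def2-TZVP//B3LYP-D3(BJ)/def2-SVP in the gas phase.

That leaves the guesses, taken singly. On the distance between the termini: the blind forecast of 2.15 Å for C5-C8 at the transition state came out 0.01 Å too long, which counts as a hit. On the place of the saddle point along the path: the blind forecast that the transition state would be late does not hold: the transition state is central. On the height: the blind forecast of 41.0 kcal/mol for the barrier in electronic energy above the minimum at the reactant end of the path at ωB97M-V/def2-TZVP//B3LYP-D3(BJ)/def2-SVP in the gas phase came out 5.1 kcal/mol too high.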